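How high is the barrier for this cyclobutanone to split in two, and which number should I quote?

Start with the drawing: `CN(C)C(=O)[C@@H:9]1[CH2:7][CH2:4][C:3]1=O>>CN(C)C(=O)[CH:9]=[CH2:7].O=[C:3]=[CH2:4]`. The ring has four atoms: C3, C4, C7 and C9. C3 carries the ketone oxygen, and C4 and C7 are methylene carbons. C9 bears the dimethylamide group and is bonded to both C3 and C7. Compare the two sides and you see that C4-C7 breaks and C9-C3 breaks, while C4-C3 rises to a double bond and C7-C9 rises to a double bond. So C3 and C4 leave with the oxygen, and C9 and C7 stay with the dimethylamide group.

The step drawn here, read from left to right, is a [2+2] cycloreversion of a cyclobutanone to a ketene and an alkene.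

Now take a blind forecast made from the structures alone. The forecaster reasoned that two carbon-carbon single bonds are traded for an alkene double bond and the cumulated double bond of a ketene. It thought that ketenes are not very stable. It argued that conjugation of the new alkene with the amide group should recover some energy. The forecaster expected the products to lie above the reactant. For the climb, it reasoned that the amide group on C9 should delocalize the electron density building at that carbon. That should lower the barrier relative to an unsubstituted ring.

Now for the convention behind the numbers. Barriers are counted from the reactant at its lowest located minimum; unless something else is named they are given in electronic energy, in the gas phase, at ωB97M-V/def2-TZVP//B3LYP-D3(BJ)/def2-SVP.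

For your first question, the calculation gives a barrier in electronic energy above the reactant at its lowest located minimum at ωB97M-V/def2-TZVP//B3LYP-D3(BJ)/def2-SVP in the gas phase that comes to 54.2 kcal/mol. The blind forecast of 46.0 kcal/mol for the barrier in electronic energy above the reactant at its lowest located minimum at ωB97M-V/def2-TZVP//B3LYP-D3(BJ)/def2-SVP in the gas phase was 8.2 kcal/mol too low.

Then compare the two sides of the arrow, which are separated by a 29.2 kcal/mol reaction energy in electronic energy between the separate, relaxed molecules of the two sides at ωB97M-V/def2-TZVP//B3LYP-D3(BJ)/def2-SVP in the gas phase. The blind forecast of 18.0 kcal/mol for the reaction energy in electronic energy between the separate, relaxed molecules of the two sides at ωB97M-V/def2-TZVP//B3LYP-D3(BJ)/def2-SVP in the gas phase was 11.2 kcal/mol too low.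

Your second question begins with the zero of the count. This path offers a second starting point, and from there the calculation arrives at a barrier in electronic energy above the minimum at the reactant end of the path at ωB97M-V/def2-TZVP//B3LYP-D3(BJ)/def2-SVP in the gas phase that comes to 54.1 kcal/mol.

What happens when only the method changes? With the saddle point and the minima on both sides kept as optimised at B3LYP-D3(BJ)/def2-SVP, the barrier in electronic energy above the reactant at its lowest located minimum in the gas phase comes to 50.3 kcal/mol at B3LYP-D3(BJ)/def2-SVP, 50.7 kcal/mol at B3LYP/6-31G(d), 49.9 kcal/mol at B3LYP-D3(BJ)/6-31G(d), 52.2 kcal/mol at PBE0-D3(BJ)/def2-TZVP and 54.2 kcal/mol at ωB97M-V/def2-TZVP.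

Take the shifts one at a time. Set against B3LYP-D3(BJ)/def2-SVP, B3LYP/6-31G(d)//B3LYP-D3(BJ)/def2-SVP moves the barrier, counted from the reactant at its lowest located minimum, by 0.4 kcal/mol, which counts as about the same, both in electronic energy in the gas phase. Next, set against B3LYP-D3(BJ)/def2-SVP, B3LYP-D3(BJ)/6-31G(d)//B3LYP-D3(BJ)/def2-SVP moves the barrier, counted from the reactant at its lowest located minimum, by 0.4 kcal/mol, which counts as about the same, both in electronic energy in the gas phase. The third case is this: set against B3LYP-D3(BJ)/def2-SVP, PBE0-D3(BJ)/def2-TZVP//B3LYP-D3(BJ)/def2-SVP raises the barrier, counted from the reactant at its lowest located minimum, by 1.9 kcal/mol, both in electronic energy in the gas phase.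

Last come the surroundings, with two continuum models for each of two solvents. Going from the gas phase to a conductor-like polarizable continuum model of acetonitrile at B3LYP-D3(BJ)/def2-SVP, in electronic energy, lowers the barrier, counted from the reactant at its lowest located minimum, by 1.2 kcal/mol. With the second model of that solvent, going from the gas phase to the SMD (solvation model based on density) continuum model of acetonitrile at B3LYP-D3(BJ)/def2-SVP, in electronic energy, moves the barrier, counted from the reactant at its lowest located minimum, by 0.1 kcal/mol, which counts as about the same. The other solvent comes next. Going from the gas phase to a conductor-like polarizable continuum model of toluene at B3LYP-D3(BJ)/def2-SVP, in electronic energy, moves the barrier, counted from the reactant at its lowest located minimum, by 0.7 kcal/mol, which counts as about the same, and going from the gas phase to the SMD (solvation model based on density) continuum model of toluene at B3LYP-D3(BJ)/def2-SVP, in electronic energy, moves the barrier, counted from the reactant at its lowest located minimum, by 0.8 kcal/mol, which counts as about the same.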